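Let us begin at the reactant end of the path, before any bond has started to change. You have one molecule in front of you, `C[Se@:8](=[O:1])[CH2:4][CH2:2]C(=O)C(F)(F)F`, and the step as drawn is `C[Se@:8](=[O:1])[CH2:4][CH2:2]C(=O)C(F)(F)F>>C[Se:8][OH:1].O=C(C(F)(F)F)[CH:2]=[CH2:4]`. The step drawn here, read from left to right, is a selenoxide syn elimination.

Now look at what sits where. What does selenium carry? Se8 bears three groups: a methyl group, the oxygen O1 on a double bond, and the methylene carbon C4. The drawing also gives selenium a defined configuration. C4 carries two hydrogens and is joined to C2, a second methylene carbon. One of the two hydrogens on C2 is named H2, and that is the hydrogen to watch. What else stands on C2? A ketone carbonyl group, whose carbon also bears a trifluoromethyl group. So you count two carbons between selenium and the carbonyl carbon, and neither of them carries any other substituent.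

Which bonds have to change? Read the two sides of the reaction against each other. H2 is bound to C2 on the left and to O1 on the right. So H2-C2 breaks and H2-O1 forms, the one new bond of the step. At the other end of the chain, C4-Se8 breaks. Two other bonds change their order, and the drawn structures show both changes: C2-C4 rises to a double bond, and Se8-O1 drops to a single bond.

What comes out at the far end? Two molecules, `C[Se:8][OH:1]` and `[CH2:4]=[CH:2]C(=O)C(F)(F)F`. In the selenium product, Se8 keeps its methyl group and holds O1, which now bears the former H2. In the organic product, C2 and C4 make up a vinyl group on the ketone, with C4 as the methylene end and C2 holding one hydrogen. The carbonyl group and the trifluoromethyl group come through intact: none of their bonds stands among those that change.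

How are the reacting atoms linked? Trace the chain from O1 through Se8, C4 and C2 to H2. At the saddle point these atoms form a ring of five atoms.

How far a bond has come means the share that it has made of its change in Wiberg bond order between the path's two ends; energies are electronic, at B3LYP-D3(BJ)/def2-SVP, in the gas phase, counted from the minimum at the reactant end of the path. 9.2 kcal/mol up to the saddle point, -5.9 kcal/mol from end to end of the path. At the saddle point H2-O1 measures 1.25 Å (bond order 0.44), H2-C2 measures 1.38 Å (bond order 0.43) and C4-Se8 measures 2.21 Å (bond order 0.67). On the mean the three forming and breaking bonds have come 41% of their way at the saddle point; the 73 steps of its class computed alike show a median of 46%, eight of ten between 44% and 48%: this step lies under the lower end of that span. Halved at the median of their reaction energies, -6.7 kcal/mol, these steps show a median of 46% at the saddle points of the more downhill half and of 47% in the other half: within a point of each other: in this class the two halves do not part; this step is of the less downhill half. Beside two other classes computed alike, from the most downhill on, each with its median reaction energy and the median of how far the bonds have come at its saddle points: a retro-Diels-Alder loss of dinitrogen from the bicyclic adduct of an azine and an alkene, 214 steps: -35.3 kcal/mol, 39%; a concerted [3,3] rearrangement of an O-allylic thiono compound to the S-allylic thiolo compound, 38 steps: -10.3 kcal/mol, 43%; this step's class, 73 steps: -6.7 kcal/mol, 46%. On a next step of this step's class allow for 2 points to either side of the class's median: eight of ten or more of its steps lie within that.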